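Chloro member: `Cc1cccc([C:1]#[N+:7][S-:4])c1.Cl[C:5]#[CH:2]>>Cc1cccc(-[c:1]2[n:7][s:4][c:5](Cl)[cH:2]2)c1`. Methyl member: `Cc1cccc([C:1]#[N+:7][S-:4])c1.C[C:5]#[CH:2]>>Cc1cccc(-[c:1]2[n:7][s:4][c:5](C)[cH:2]2)c1`. Taken from left to right as drawn, the one reaction is a 1,3-dipolar cycloaddition of a nitrile sulfide to an alkyne and so is the other.

Both reactions start from the same nitrile sulfide, `Cc1cccc([C:1]#[N+:7][S-:4])c1`, whose C1, N7 and S4 are joined in a chain, with C1 bonded to the benzene ring and S4 at the free end. Its partner on the left-hand side is a terminal alkyne: `[CH:2]#[C:5]Cl` in the chloro member, `[CH:2]#[C:5]C` in the methyl member. In each alkyne, C2 carries the hydrogen and C5 carries the group. The right-hand side of each reaction is one molecule with a new five-membered ring: `Cc1cccc(-[c:1]2[cH:2][c:5](Cl)[s:4][n:7]2)c1` in the chloro member, `Cc1cccc(-[c:1]2[cH:2][c:5](C)[s:4][n:7]2)c1` in the methyl member. Reading across, the right-hand side has two bonds that the left-hand side has not: C1-C2 and S4-C5. Gone are the triple bonds C1-N7 and C2-C5; each of these atom pairs remains bonded, as part of the ring. The one group that is changed is a chlorine atom in the chloro member and a methyl group in the methyl member. On both sides of each reaction it sits directly on C5, an atom whose bonds change. On the right-hand side, that places the group next to S4 and C2 in the ring.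

Either member's reaction energy is a difference between the separate, relaxed molecules of the two sides: right-hand side less left-hand side; in the solvent model no structure is relaxed again: reactants and products stand as optimised in the gas phase; two reaction energies within 1.0 kcal/mol of each other are too close to call; otherwise the more negative one is named as the lower; only the medium changes; the reaction energies stay electronic and at B3LYP-D3(BJ)/def2-SVP. In the gas phase, -83.7 kcal/mol is computed as the reaction energy of the chloro member, -78.8 kcal/mol as that of the methyl member: the chloro member is lower in reaction energy by 4.9 kcal/mol. In a conductor-like polarizable continuum model of toluene the reaction energy of the chloro member is -81.9 kcal/mol and that of the methyl member -77.0 kcal/mol: the chloro member is lower in reaction energy by 4.9 kcal/mol. On paper, the methyl member's reaction forwards and the chloro member's backwards add up to an exchange, whose energy is the methyl member's reaction energy less the chloro member's. The shifts from the gas phase to the conductor-like model of toluene are +1.8 kcal/mol (the chloro member) and +1.8 kcal/mol (the methyl member): the difference stays at +4.9 kcal/mol, the same to the tenth. Within the class (363 counted pairs from 281 reactions), by size, reaction energies shift by 1.8 kcal/mol in the median and differences change by 0.2 kcal/mol; eight in ten differences change by no more than 0.6 kcal/mol; a lower member is named in the gas phase in 186 pairs; in the conductor-like model of toluene that member stays lower in 176, gives way in none, and the call is too close in 10; this pair is part of that count. On a further pair from this class, no correction is applied: the difference in the gas phase is taken over in the conductor-like model of toluene, and eight times out of ten that misses by 0.6 kcal/mol or less; in 176 of the 186 ranked pairs the lower member stays the same; single reaction energies are shifted at least twice as much, 1.8 kcal/mol against 0.2 kcal/mol in the median; the counts compare one setting with the other and give no verdict on the continuum model. In this pair the difference is the same to the tenth at both settings, within the rule's 0.6 kcal/mol; the chloro member stays the lower member, in the gas phase and in the conductor-like model of toluene.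

How often such an estimate holds was counted on some computed cases of the class; for further cases it may hold less often.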